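Question: for the ring opening `[H]/N=[c:9]1/[c:1](N)[c:2](N)[c:3]1=O>>N=[C:9]=[C:1](N)[C:2](N)=[C:3]=O`, how high is the barrier at each of three levels of theory, and how much does the number move from one level to the next?

Answer. The reactant `[H]/N=[c:9]1/[c:1](N)[c:2](N)[c:3]1=O` is a ring of four carbon atoms. C3 carries the carbonyl oxygen and C9 carries the imine nitrogen with its hydrogen. C1 and C2 each bear an amino group; C1 is bonded to C9 and C2 is bonded to C3. In the product `N=[C:9]=[C:1](N)[C:2](N)=[C:3]=O` the ring is gone and the four carbons make an open chain, with a ketene end at C3 and a ketenimine end at C9. The bond between the two carbons that bear the exocyclic double bonds, C3-C9, breaks. In the drawn product C3-C2 is a double bond, C9-C1 is a double bond as well, and C2-C1 is a single bond that links the two amino-bearing carbons. At the saddle point the reacting atoms form a ring of four atoms. The saddle point and the minima on both sides of it were optimised at B3LYP-D3(BJ)/def2-SVP in the gas phase; every other level is a single point on those geometries.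

What is open? How high is the climb at the level of the geometries, what do the other two levels give for it, and which way does each of them move the number?

A word on convention comes before any energy: what follows is electronic energy at B3LYP-D3(BJ)/def2-SVP in the gas phase wherever nothing else is named, with each barrier counted from the minimum at the reactant end of the path. For the climb out of the four-membered ring, on the geometries optimised at B3LYP-D3(BJ)/def2-SVP, the saddle point's and those of the minima on both sides, the barrier in electronic energy above the minimum at the reactant end of the path in the gas phase comes to 43.0 kcal/mol at B3LYP-D3(BJ)/def2-SVP, 45.8 kcal/mol at M06-2X/def2-TZVP and 45.6 kcal/mol at ωB97M-V/def2-TZVP.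

The reaction energies are a separate matter. The opening has a reaction energy of 39.0 kcal/mol in electronic energy between the minima at the two ends of the path at B3LYP-D3(BJ)/def2-SVP in the gas phase. The second level yields a reaction energy of 36.9 kcal/mol in electronic energy between the minima at the two ends of the path at M06-2X/def2-TZVP//B3LYP-D3(BJ)/def2-SVP in the gas phase. The third level yields a reaction energy of 38.3 kcal/mol in electronic energy between the minima at the two ends of the path at ωB97M-V/def2-TZVP//B3LYP-D3(BJ)/def2-SVP in the gas phase.

Now the shifts against the level of the geometries, in the same order. In electronic energy in the gas phase, the change from B3LYP-D3(BJ)/def2-SVP to M06-2X/def2-TZVP//B3LYP-D3(BJ)/def2-SVP raises the barrier, counted from the minimum at the reactant end of the path, by 2.8 kcal/mol. In electronic energy in the gas phase, the change from B3LYP-D3(BJ)/def2-SVP to ωB97M-V/def2-TZVP//B3LYP-D3(BJ)/def2-SVP raises the barrier, counted from the minimum at the reactant end of the path, by 2.6 kcal/mol.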